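The bonds to be made in `Cl/[CH:7]=[CH:4]/[CH:9]=[CH2:8].C[C:2](C)=[CH:1]C(=O)C(F)(F)F>>C[C:2]1(C)[C@@H:7](Cl)[CH:4]=[CH:9][CH2:8][C@@H:1]1C(=O)C(F)(F)F` are C8-C1 and C7-C2. The four carbons C7, C4, C9 and C8 come from `[CH2:8]=[CH:9]/[CH:4]=[CH:7]/Cl`, and C1 and C2 come from `C[C:2](C)=[CH:1]C(=O)C(F)(F)F`. In the product C1-C2, C8-C9 and C4-C7 are single bonds, and C9-C4 is the one carbon-carbon double bond left in the ring. The chlorine stays on C7, the two methyl groups stay on C2, and the trifluoroacetyl group stays on C1. Reading round the product gives a six-membered ring of C2, C7, C4, C9, C8 and C1.

The step drawn here, read from left to right, is a Diels-Alder reaction.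

What structures do the energies rest on? The saddle point and the minima on both sides were optimised at B3LYP-D3(BJ)/def2-SVP in gas phase, and each further level below is a single point on those geometries. At the saddle point the reacting atoms form a ring of six atoms. The transition state is exo and s-cis: the carbonyl group on C1, which takes no part in the bond making, has its oxygen on the same side of its bond to C1 as the double bond C1-C2.

How high does the saddle point stand, and how much energy separates the two sides of the step? Unless the sentence names something else, read every energy as electronic energy at B3LYP-D3(BJ)/def2-SVP in the gas phase and every barrier as measured from the separated molecules. For the climb to the saddle point, the calculation has a barrier of 13.5 kcal/mol above the separated molecules, in electronic energy at B3LYP-D3(BJ)/def2-SVP in the gas phase. Across the whole step there stands a reaction energy that comes to -40.6 kcal/mol between the separate, relaxed molecules of the two sides, in electronic energy at B3LYP-D3(BJ)/def2-SVP in the gas phase.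

Does that barrier stay put when the basis set alone is exchanged? The next level to ask is B3LYP-D3(BJ)/6-31G(d), on the same structures. The climb now comes out as a barrier of 14.2 kcal/mol above the separated molecules, in electronic energy at B3LYP-D3(BJ)/6-31G(d)//B3LYP-D3(BJ)/def2-SVP in the gas phase. For the whole step this single point yields a reaction energy that comes to -40.0 kcal/mol between the separate, relaxed molecules of the two sides, in electronic energy at B3LYP-D3(BJ)/6-31G(d)//B3LYP-D3(BJ)/def2-SVP in the gas phase. With B3LYP-D3(BJ)/def2-SVP as the reference, B3LYP-D3(BJ)/6-31G(d)//B3LYP-D3(BJ)/def2-SVP moves the barrier, counted from the separated molecules, by no more than 0.7 kcal/mol, in electronic energy in the gas phase: the two values count as about the same.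

And with a third basis set, B3LYP-D3(BJ)/def2-TZVP, still on those geometries? Here the saddle point comes with a barrier of 19.0 kcal/mol above the separated molecules, in electronic energy at B3LYP-D3(BJ)/def2-TZVP//B3LYP-D3(BJ)/def2-SVP in the gas phase. The two sides of the step are separated by a reaction energy that comes to -31.2 kcal/mol between the separate, relaxed molecules of the two sides, in electronic energy at B3LYP-D3(BJ)/def2-TZVP//B3LYP-D3(BJ)/def2-SVP in the gas phase. With B3LYP-D3(BJ)/def2-SVP as the reference, B3LYP-D3(BJ)/def2-TZVP//B3LYP-D3(BJ)/def2-SVP gives a barrier, counted from the separated molecules, that is 5.5 kcal/mol higher, in electronic energy in the gas phase.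

What remains open is a change of functional on that basis set, and PBE0-D3(BJ)/def2-TZVP supplies it. The single point at the saddle point yields a barrier of 16.6 kcal/mol above the separated molecules, in electronic energy at PBE0-D3(BJ)/def2-TZVP//B3LYP-D3(BJ)/def2-SVP in the gas phase. For the step as a whole there is a reaction energy that comes to -41.7 kcal/mol between the separate, relaxed molecules of the two sides, in electronic energy at PBE0-D3(BJ)/def2-TZVP//B3LYP-D3(BJ)/def2-SVP in the gas phase. With B3LYP-D3(BJ)/def2-SVP as the reference, PBE0-D3(BJ)/def2-TZVP//B3LYP-D3(BJ)/def2-SVP gives a barrier, counted from the separated molecules, that is 3.1 kcal/mol higher, in electronic energy in the gas phase.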